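The forecaster thought first of a methyl group that has to travel. What is there to see in `C=[C:3]([N:6]=[CH2:8])[O:7][CH2:2][CH3:4]`? An ethoxy group sits on C3 through O7, and the same C3 carries the nitrogen N6, which is doubly bonded to the methylene carbon C8. The products are `[O:7]=[CH2:2]` and `C=[C:3]=[N:6][CH2:8][CH3:4]`. To get there, C3-O7 breaks, C2-C4 breaks and C4-C8 forms, and the reacting atoms C3, O7, C2, C4, C8 and N6 make up a ring of six atoms at the transition state.

The forecaster reasoned that this is a group transfer in which a carbon migrates where a hydrogen usually would. It argued that a methyl carbon should be a poor migrator, since it would have to pass through a costly arrangement between its old and its new partner. It reasoned further that two ordinary single bonds would have to be given up for new multiple bonds that it judged not especially strong. A very high barrier was therefore expected. For the geometry, the forecaster thought that the departure of the oxygen from C3 would be what brings the cumulated product about, so that this bond should be well stretched at the saddle point. The new carbon-carbon bond was expected to be longer still, with the methyl carbon roughly midway between the two carbons that it joins. The forecaster pictured all changes going on in one synchronous event, and it concluded that the transition state would be central.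

What has to be known before any of this can be weighed? The geometry of the saddle point comes before the energy. How close has the methyl carbon come to C8? The optimised structure has C4-C8 at 1.96 Å at the transition state, against C4-C8 at 1.53 Å at the product end of the path. On this distance, the blind forecast of 2.15 Å for C4-C8 at the transition state came out 0.19 Å too long. The bond that the methyl carbon gives up is the next thing to ask about, and here the saddle point shows C2-C4 at 2.23 Å, where the starting structure has C2-C4 at 1.52 Å at the reactant end of the path.

And how much has the oxygen let go of C3? The calculation finds C3-O7 at 1.52 Å at the transition state, to be set beside C3-O7 at 1.35 Å at the reactant end of the path. The blind forecast of 1.95 Å for C3-O7 at the transition state came out 0.43 Å too long.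

Lengths alone do not say how much of each change is done, and a common scale is needed: bond orders are Wiberg bond orders in the IAO basis and charges are IAO charges. On that scale C4-C8 stands at 58% of its change in bond order at the transition state, and C2-C4 stands at 68% of its change in bond order. For the third bond, C3-O7 stands at 29% of its change in bond order. Which of the two breaking bonds moves first along the path? Along the path C2-C4 changes before C3-O7. The spread among the bonds is gathered in a synchronicity of 0.78 at the transition state. The changes are thus less synchronous than the forecaster pictured, with C3-O7 lagging behind. Where does that put the saddle point along the way from reactant to products? The mean is what answers this: on average the three forming and breaking bonds stand at 52% of their change in bond order at the transition state. As to the position, the blind forecast that the transition state would be central holds: the saddle point is central.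

There remains the height of the climb, and for that a convention must be fixed: the level is B3LYP-D3(BJ)/def2-SVP in the gas phase and the energies are given in electronic energy, unless something else is named; a barrier is counted from the minimum at the reactant end of the path. The two ends of the path are separated by a reaction energy in electronic energy between the minima at the two ends of the path at B3LYP-D3(BJ)/def2-SVP in the gas phase that comes to 16.1 kcal/mol. What does it cost to reach the six-membered arrangement? The computed answer is a barrier in electronic energy above the minimum at the reactant end of the path at B3LYP-D3(BJ)/def2-SVP in the gas phase that comes to 88.0 kcal/mol. Regarding that height, the blind forecast of 62.0 kcal/mol for the barrier in electronic energy above the minimum at the reactant end of the path at B3LYP-D3(BJ)/def2-SVP in the gas phase came out 26.0 kcal/mol too low.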